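In the reactant of `CCC(=O)[C:1]1=[C:6](Cl)[CH2:3][N:8]=[N:5][CH2:4]1>>CCC(=O)[C:1]([C:6](Cl)=[CH2:3])=[CH2:4].[N:8]#[N:5]`, a propanoyl group sits on C1 and a chlorine atom on C6, and these two carbons are joined by the ring's carbon-carbon double bond. As drawn, from left to right, this step is a retro-Diels-Alder loss of dinitrogen from a 3,6-dihydropyridazine to a diene. The reactant is a six-membered ring that runs C1, C6, C3, N8, N5, C4 and back to C1. Its four carbons make up the unbranched chain C3, C6, C1, C4, and the two nitrogens close that chain into the ring. C3 and C4 are methylene carbons, each with two hydrogens and no other substituent, and each is bonded to one nitrogen of the N5-N8 double bond. The nitrogens carry neither hydrogen nor substituent. The propanoyl group is attached through its carbonyl carbon, which also bears the oxygen and an ethyl group. The two sides of the ring differ: C3 is bonded to the chlorine-bearing C6, whereas C4 is bonded to C1, the carbon with the propanoyl group. C3-N8 and C4-N5 are thus inequivalent as drawn. These two bonds break in this step, and they are the sole links between the nitrogen pair and the carbon chain. The other four changes are changes of bond order: C3-C6 rises to a double bond, C1-C4 rises to a double bond, N5-N8 rises to a triple bond, and C6-C1 drops to a single bond. No bond to the chlorine or to the propanoyl group changes. The products are dinitrogen, `N#N`, and the open-chain diene `[CH2:3]=[C:6](Cl)[C:1](=[CH2:4])C(=O)CC`, in which C3 and C4 are terminal methylene carbons and the single bond between C6 and C1 joins the carbons that bear the chlorine and the propanoyl group. Both barriers are electronic energies in the gas phase, counted from the reactant at its lowest located minimum, on geometries from B3LYP-D3(BJ)/def2-SVP. This step's barrier reads 13.3 kcal/mol at B3LYP/def2-SVP and 12.2 kcal/mol at B3LYP-D3(BJ)/def2-SVP, a move by -1.1 kcal/mol. That move has a median of -0.2 kcal/mol in its class (326 steps computed alike) and runs from -0.8 kcal/mol to +0.4 kcal/mol in eight of ten: this step lies under the lower end of that span. A small median move, -0.2 kcal/mol: on a next step of this class computed alike allow for 0.6 kcal/mol around the barrier at B3LYP/def2-SVP with the median added: so near the sum came to the barrier at B3LYP-D3(BJ)/def2-SVP in eight of ten or more of these steps. This step's own sum, 13.1 kcal/mol, misses its barrier at B3LYP-D3(BJ)/def2-SVP by 0.9 kcal/mol: more than the allowance.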